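Question: which bonds does the step `CC[C:8]#[N+:1][CH2-:6].COC(OC)[C:2]#[C:7]C>>CC[C:8]1=[N:1][CH2:6][C:7](C)=[C:2]1C(OC)OC` make, which does it break, and what stands at its reacting atoms?

Two bonds have to be made, C8-C2 and C6-C7. The step drawn here, read from left to right, is a 1,3-dipolar cycloaddition of a nitrile ylide to an alkyne. The nitrile ylide is a chain of three heavy atoms, C8, N1 and C6. C8 carries an ethyl group and is triple-bonded to N1, which bears the formal positive charge. N1 is singly bonded to C6, a methylene end that bears the formal negative charge. In the alkyne, C2 and C7 are the two carbons of the triple bond; C2 carries a dimethoxymethyl group and C7 carries a methyl group. No pair of bonded atoms comes apart in the step. On the product side, C2-C7 is drawn as a double bond, and N1 and C8 are joined by a double bond. N1 is singly bonded to C6, and both formal charges are gone. The product is a neutral five-membered ring with one nitrogen atom and two double bonds. Its methylene carbon, C6, now has N1 and C7 as neighbours, and C8 has N1, C2 and the ethyl group.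

Both levels are run on one set of geometries, from B3LYP-D3(BJ)/def2-SVP; each reaction energy is taken between the separate, relaxed molecules of the two sides; all energies are electronic energies in the gas phase. From B3LYP-D3(BJ)/def2-SVP to B3LYP-D3(BJ)/def2-TZVP this step's reaction energy goes from -97.2 kcal/mol to -89.8 kcal/mol, a shift of +7.4 kcal/mol. Among the 296 steps counted for this class, the shift has a median of +5.6 kcal/mol, eight of ten from +5.1 kcal/mol to +6.4 kcal/mol; among those counted, this step lies over that span. With a further step of this class in hand, add 5.6 kcal/mol to the value at B3LYP-D3(BJ)/def2-SVP, and the result estimates that step's reaction energy at B3LYP-D3(BJ)/def2-TZVP; 0.8 kcal/mol is the margin, that span's farthest reach from its median; the margin is on the shift between the two levels alone, not on how accurate either level is. This step by the rule: -97.2 kcal/mol plus 5.6 kcal/mol comes to -91.6 kcal/mol, where B3LYP-D3(BJ)/def2-TZVP gives -89.8 kcal/mol, 1.8 kcal/mol away, outside the margin. On the same geometries the more reliable ωB97M-V/def2-TZVP gives this step a reaction energy of -99.7 kcal/mol.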